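`C1CCCN1CC(N[C@@H]1c2[c:6](c(C)cc(c2CC1(C)C)C)[O-:8])=O.C[CH2:1][Br:3]`

The bonds to watch are O8-C1 and C1-Br3, in `C1CCCN1CC(N[C@@H]1c2[c:6](c(C)cc(c2CC1(C)C)C)[O-:8])=O.C[CH2:1][Br:3]>>CC1(C)[C@H](NC(CN2CCCC2)=O)c2c(c(cc(C)[c:6]2[O:8][CH2:1]C)C)C1.[Br-:3]`. O8-C1 forms and C1-Br3 breaks. O8 bears the formal negative charge in the substrate and is bonded to ring carbon C6; C1 is the methylene carbon of the bromoethane. On the product side O8 is bonded to C1, and Br3 stands alone as bromide, carrying the charge.

In kind, the step is a displacement of halide from an alkyl halide by an aryloxide.

How high is the barrier of this step? And is that one number, or several? In what follows, the zero is the separated molecules, with gas-phase electronic energy, where nothing else is named. The source of both geometries and energies is a neural network potential, OrbMol v2. The calculation gives this step a barrier of 2.5 kcal/mol above the separate molecules, in electronic energy. A single starting conformer underlies the barrier.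

What becomes of that figure when the kind of energy changes? The barrier counted from the separated molecules climbs by 12.8 kcal/mol as free energy (1 atm, 298 K, low modes after Grimme) replaces electronic energy. Computed this way, the step has a barrier of 15.3 kcal/mol above the separate molecules, in free energy. Low modes after Grimme means that each vibration's entropy lies between that of a harmonic oscillator and that of a free rotor, and the softer the vibration, the closer to the rotor; zero-point energy and enthalpy stay harmonic.

From where is the barrier counted? Two zeros are open for a reaction of two partners: the molecules apart, and the pair that they form. The second zero gives a barrier of 16.9 kcal/mol above the two partners' complex, in electronic energy. The electronic barrier is 14.4 kcal/mol higher from the partners' complex than from the separate molecules. In free energy the same zero gives a barrier of 16.5 kcal/mol above the partners' complex, in free energy. The potential imitates ωB97M-V in def2-TZVPD.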